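The drawing `CC(C)(C)[C:9](=[O:1])[CH-:8][N+:6]#[C:4]C(F)F>>CC(C)(C)[c:9]1[o:1][c:4](C(F)F)[n:6][cH:8]1` puts a tert-butyl group on C9, and C9 also carries the carbonyl oxygen O1. Next to C9 stands C8, which has one hydrogen and a negative formal charge. C8 is bonded to N6, which has a positive formal charge and a triple bond to C4. C4 bears the difluoromethyl group, and O1 and C4 are the two atoms that the new bond joins.

The step drawn here, read from left to right, is a ring closure of a C-acyl nitrile ylide to an oxazole.

Which bonds must change? C4-O1 forms and closes the ring. C9-O1 drops to a single bond, C4-N6 drops to a double bond, and C8-C9 rises to a double bond. The product has a five-membered ring that carries the tert-butyl and difluoromethyl groups on two of its carbons.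

How high is the saddle point between these two structures, and how does that figure depend on the kind of energy and on the place where the count begins? An answer needs a convention. What follows is electronic energy at ωB97M-V/def2-TZVP on geometries from B3LYP-D3(BJ)/def2-SVP in the gas phase, with each barrier counted from the reactant at its lowest located minimum, wherever nothing else is named. On that footing the calculation arrives at a barrier of 2.4 kcal/mol above the reactant at its lowest located minimum, in electronic energy at ωB97M-V/def2-TZVP//B3LYP-D3(BJ)/def2-SVP in the gas phase.

What do vibrations do to this barrier? Zero-point energy is the vibrational energy that a molecule keeps even at absolute zero. With that term in the count, the saddle point has a barrier of 2.6 kcal/mol above the reactant at its lowest located minimum, in electronic energy with zero-point energy at ωB97M-V/def2-TZVP//B3LYP-D3(BJ)/def2-SVP in the gas phase. At B3LYP-D3(BJ)/def2-SVP in the gas phase, electronic energy with zero-point energy in place of electronic energy moves the barrier, counted from the reactant at its lowest located minimum, by 0.2 kcal/mol: the two values count as about the same.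

Which value belongs to enthalpy? The saddle point has a barrier of 1.9 kcal/mol above the reactant at its lowest located minimum, in enthalpy at ωB97M-V/def2-TZVP//B3LYP-D3(BJ)/def2-SVP in the gas phase. At B3LYP-D3(BJ)/def2-SVP in the gas phase, enthalpy in place of electronic energy moves the barrier, counted from the reactant at its lowest located minimum, by 0.5 kcal/mol: the two values count as about the same.

And free energy? The harmonic treatment brings a barrier of 3.6 kcal/mol above the reactant at its lowest located minimum, in free energy (harmonic, 1 atm) at ωB97M-V/def2-TZVP//B3LYP-D3(BJ)/def2-SVP in the gas phase. At B3LYP-D3(BJ)/def2-SVP in the gas phase, free energy (harmonic, 1 atm) in place of electronic energy raises the barrier, counted from the reactant at its lowest located minimum, by 1.2 kcal/mol.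

How do the low modes enter? Treated after Grimme, they give a barrier of 3.3 kcal/mol above the reactant at its lowest located minimum, in free energy (low modes after Grimme, 1 atm) at ωB97M-V/def2-TZVP//B3LYP-D3(BJ)/def2-SVP in the gas phase. At B3LYP-D3(BJ)/def2-SVP in the gas phase, free energy (low modes after Grimme, 1 atm) in place of electronic energy moves the barrier, counted from the reactant at its lowest located minimum, by 0.9 kcal/mol: the two values count as about the same.

What remains is the standard state. The harmonic treatment in the other standard state comes to a barrier of 3.6 kcal/mol above the reactant at its lowest located minimum, in free energy (harmonic, 1 M) at ωB97M-V/def2-TZVP//B3LYP-D3(BJ)/def2-SVP in the gas phase. The treatment after Grimme in that state comes to a barrier of 3.3 kcal/mol above the reactant at its lowest located minimum, in free energy (low modes after Grimme, 1 M) at ωB97M-V/def2-TZVP//B3LYP-D3(BJ)/def2-SVP in the gas phase.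

From where is the barrier counted? Each figure so far names its starting point in its own words. The path has a starting point of its own, which yields a barrier of 1.9 kcal/mol above the minimum at the reactant end of the path, in electronic energy at ωB97M-V/def2-TZVP//B3LYP-D3(BJ)/def2-SVP in the gas phase.

Where does the step lead? The step has a reaction energy of -49.5 kcal/mol between the minima at the two ends of the path, in electronic energy at ωB97M-V/def2-TZVP//B3LYP-D3(BJ)/def2-SVP in the gas phase. The step also shows a reaction energy of -41.6 kcal/mol between the minima at the two ends of the path, in electronic energy at B3LYP-D3(BJ)/def2-SVP in the gas phase.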